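Question: for the rearrangement `[H]/N=[CH:4]\[CH2:3][C:8](O)=[C:9]=N>>[H]/N=[CH:4]\[C:9](=N\[H])[C:8](O)=[CH2:3]`, what would a reader of the bare structures forecast for the barrier, the two partial bonds and the look of the transition state, and what does the calculation give?

The forecaster thought at once of a shift of a carbon group between the two ends of a three-carbon unit. It pictured the iminomethyl carbon as bound in part to both of its partners at the transition state, in a tight bridged arrangement over the pivot carbon. The forecaster reasoned that the migrating carbon would have to hold two partners with one lobe. In the forecaster's view the imine group on the migrating carbon would stabilise such a delocalised arrangement only weakly, and the hydroxyl group and the imino nitrogen were thought to help no better. The forecaster judged that the cost of the bridged geometry would outweigh whatever energy the step gives back, and that the barrier should therefore be a costly one. The forecaster argued that the breaking and the forming bond are of the same type and share a pivot atom, so it expected a central transition state. Both partial bonds were expected to be stretched to like lengths, with the breaking bond guessed a little shorter than the forming one.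

The structures as drawn set the frame. The reactant is `[H]/N=[CH:4]\[CH2:3][C:8](O)=[C:9]=N` and the product is `[H]/N=[CH:4]\[C:9](=N\[H])[C:8](O)=[CH2:3]`. In the reactant C4 is bonded to the methylene carbon C3, C3 is bonded to C8, and C8 carries the hydroxyl group and a double bond to C9. C4-C3 breaks and C9-C4 forms. C8-C9 drops to a single bond, and C8-C3 rises to a double bond. C8 is bonded to C3 and to C9 on both sides. The reacting atoms C4, C3, C8 and C9 form a ring of four atoms at the transition state.

The geometry of that ring comes next. The calculation gives C4-C3 at 2.04 Å and C9-C4 at 2.05 Å at the transition state. Lengths say nothing on how much bonding is left, and for that a convention is needed: bond orders are Wiberg bond orders in the IAO basis and charges are IAO charges, at B3LYP-D3(BJ)/def2-SVP on the data set's geometries. The saddle point has C4-C3 with a bond order of 0.41 at the transition state and C9-C4 with a bond order of 0.35. On the share of each change: C4-C3 has made 60% of its change in bond order, and C9-C4 has made 35% of its change in bond order. On the pair as a whole: the two forming and breaking bonds have made 47% of their change in bond order on average. The two bonds to the pivot atom appear there as C8-C9 with a bond order of 1.18 and C8-C3 with a bond order of 1.23. The charges found by the calculation are C4 with a charge of 0.10 e, C9 with a charge of 0.00 e and C3 with a charge of -0.40 e.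

What remains is the height of the saddle point. On the energies: what follows is electronic energy at B3LYP-D3/TZVP in the gas phase wherever nothing else is named, with each barrier counted from the reactant as the data set optimised it on its own. The RGD1 data set gives the energies, at B3LYP-D3/TZVP; ours, on the set's geometries, are the bond orders and charges, at B3LYP-D3(BJ)/def2-SVP; the set assigned the saddle point to this reaction with a trained classifier, and it reports no path followed from it at a DFT level. The data set lists this step in the opposite direction: the side told here as the reactant is the one that it lists as the product, and the barrier told here is counted from the data set's own energies of the saddle point and of that side. The calculation gives a barrier in electronic energy at B3LYP-D3/TZVP in the gas phase (above the reactant as the data set optimised it on its own) that comes to 71.4 kcal/mol. Between the two sides it gives a reaction energy of -16.3 kcal/mol in electronic energy at B3LYP-D3/TZVP in the gas phase (between the molecules of the two sides, each as the data set optimised it on its own). For the back reaction the calculation gives a reverse barrier of 87.7 kcal/mol in electronic energy at B3LYP-D3/TZVP in the gas phase (above the product as the data set optimised it on its own).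

Now the verdicts, item by item. On the breaking bond: the blind forecast of 2.12 Å for C4-C3 at the transition state is 0.08 Å longer than the calculated value and counts as a hit. On the forming bond: the forecast of 2.20 Å for C9-C4 is 0.15 Å longer than the calculated value and counts as a hit. On the position of the transition state: the blind forecast that the transition state would be central holds: the transition state is central. On the barrier: the blind forecast of 41.0 kcal/mol for the barrier in electronic energy at B3LYP-D3/TZVP in the gas phase (above the reactant as the data set optimised it on its own) lies 30.4 kcal/mol under the calculated value.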